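We begin at the reactant end of the path, where every bond still stands as drawn. On the board we have the amine borane `[BH3-][NH2+]COC` and the ketone `O=C(c1ccoc1)C(F)(F)F`. With labels on the reacting atoms, we write the whole step as `COC[NH2+:4][BH3-:3].FC(F)(F)[C:9](c1ccoc1)=[O:7]>>COC[NH:4][BH2:3].FC(F)(F)[C@@H:9](c1ccoc1)[OH:7]`. As drawn, from left to right, this step is a transfer of two hydrogens from an amine borane to a carbonyl group.

Let us go through the left side. N4 carries a formal plus charge and B3 a formal minus charge. N4 holds H4, B3 holds H3, and N4 and B3 are joined to each other. N4 also bears the methoxymethyl chain. In the other partner, C9 is double-bonded to O7 and carries the trifluoromethyl group and a five-membered ring with one oxygen in it.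

Now the right side. The former H4 stands on O7 and the former H3 stands on C9, so H4-O7 and H3-C9 are the two bonds that form, and H4-N4 and B3-H3 are the two that break. C9-O7 drops to a single bond. C9 holds four different groups on this side of the arrow, and both formal charges are gone.

That gives us four bonds at two hydrogens to follow along the path. Two conventions go on the board. The level is B3LYP-D3(BJ)/def2-SVP in the gas phase, the energies are given in electronic energy and a barrier is counted from the complex of the two partners, unless something else is named. Also, by bond order is meant the Wiberg bond order in the IAO basis.

We look at the four bonds around H4 and H3: the point at 26% of the stretch of the path in which the bonds change has an electronic energy at B3LYP-D3(BJ)/def2-SVP in the gas phase of 6.4 kcal/mol above the complex of the two partners, with 1.60 Å for H4-O7 (bond order 0.13), 1.67 Å for H3-C9 (0.19), 1.05 Å for H4-N4 (0.76), 1.27 Å for B3-H3 (0.73).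

Where in this stretch does the transition state lie? The transition state comes at 39% of the stretch of the path in which the bonds change.

How high does it stand? The calculation finds a barrier that comes to 7.9 kcal/mol in electronic energy above the complex of the two partners at B3LYP-D3(BJ)/def2-SVP in the gas phase. Beside it we set a barrier that comes to 11.3 kcal/mol in electronic energy above the complex of the two partners at ωB97M-V/def2-TZVP//B3LYP-D3(BJ)/def2-SVP in the gas phase.

How far have the four bonds come at that saddle point? The four forming and breaking bonds have made 36% of their change in bond order at the transition state, on average: by that measure (under 40% early, over 60% late) it is early; where it lies on the way, in per cent of the stretch, is another measure.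

Along the path, do H4-O7 and H4-N4 change together or one after the other? Along the path H4-O7 and H4-N4 change together.

And how do H3-C9 and B3-H3 stand against the bonds to H4 at the transition state? At the transition state, H4-O7 is less advanced than H3-C9, and at the transition state, B3-H3 is further along than H4-O7.

Now we look at O7 and C9, the two atoms that take up the hydrogens: the point at 74% of the stretch of the path in which the bonds change has an electronic energy at B3LYP-D3(BJ)/def2-SVP in the gas phase of 7.6 kcal/mol below the complex of the two partners, with 0.99 Å for H4-O7 (bond order 0.75), 1.11 Å for H3-C9 (0.81), 1.77 Å for H4-N4 (0.11), 1.72 Å for B3-H3 (0.11).

From the point at 74% of that stretch the energy has 9.8 kcal/mol yet to fall to the minimum at the product end of the path. For the whole step we have a reaction energy of -17.4 kcal/mol in electronic energy between the minima at the two ends of the path at B3LYP-D3(BJ)/def2-SVP in the gas phase.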